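`Fc1ccc([N:2]=[N+:1]=[N-:7])cc1.CS(=O)(=O)[C:6](C)=[CH2:9]`

Student: How does this azide add to this alkene, and how high is the barrier?

Tutor: Start with the ring of five atoms in which the bonds change: N2, N1 and N7 come from the azide, C6 and C9 from the alkene. Write the reaction out and keep it in view: `Fc1ccc([N:2]=[N+:1]=[N-:7])cc1.CS(=O)(=O)[C:6](C)=[CH2:9]>>CS(=O)(=O)[C@:6]1(C)[N:2](c2ccc(F)cc2)[N:1]=[N:7][CH2:9]1`.

The step drawn here, read from left to right, is a 1,3-dipolar cycloaddition of an azide to an alkene.

Now read the left side atom by atom. N2 carries the fluorophenyl ring and is bonded to N1, the central nitrogen of the azide, and N1 is bonded to the terminal nitrogen N7. As drawn, N1 bears a formal positive charge and N7 a formal negative one. In the alkene, C6 carries a methyl group and the methylsulfonyl group, and C9 is the methylene end.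

The right side tells us what must happen. Two bonds form: N2-C6 and N7-C9. N2-N1 drops to a single bond, and C6-C9 drops to a single bond too. The drawing on the right carries no formal charges, and its five-membered ring holds three nitrogens and two carbons. C6 there is bonded to N2, C9, the methyl group and the methylsulfonyl group, while the fluorophenyl ring stays on N2.

To follow the path we need two conventions. Unless something else is named, barriers are counted from the complex of the two partners and given in electronic energy, in the gas phase, at B3LYP-D3(BJ)/def2-SVP. The bond orders are of Wiberg's kind, in the IAO basis.

Now fix your eyes on the pairs of atoms that must bond, N2 with C6 and N7 with C9. 4% into the stretch of the path in which the bonds change, the electronic energy at B3LYP-D3(BJ)/def2-SVP in the gas phase stands at 9.5 kcal/mol above the complex of the two partners; N2-C6 is 2.52 Å long (bond order 0.06), N7-C9 is 2.51 Å long (0.07).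

Where does the transition state lie? The transition state comes at 45% of the stretch of the path in which the bonds change.

How high does it stand? The climb comes out as a barrier of 19.1 kcal/mol in electronic energy above the complex of the two partners at B3LYP-D3(BJ)/def2-SVP in the gas phase. Beside that stands a barrier of 23.5 kcal/mol in electronic energy above the complex of the two partners at ωB97M-V/def2-TZVP//B3LYP-D3(BJ)/def2-SVP in the gas phase.

How far have the bonds come there? Judged by how far the bond changes have come at the transition state, 38% on average (under 40% early, over 60% late), the transition state is early; the per cent of the stretch says where it lies on the way, which is another measure. As for the course of the step, along the path the bonds change in one stage.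

Now go over the top and look at N2-C6 and N7-C9 again. 99% into the stretch of the path in which the bonds change, the electronic energy at B3LYP-D3(BJ)/def2-SVP in the gas phase stands at 7.7 kcal/mol below the complex of the two partners; N2-C6 is 1.58 Å long (bond order 0.90), N7-C9 is 1.49 Å long (0.98). At 99% of that stretch the path is not yet at its end: the energy there lies 9.0 kcal/mol above the minimum at the product end of the path. The calculation gives a reaction energy of -16.7 kcal/mol in electronic energy between the minima at the two ends of the path at B3LYP-D3(BJ)/def2-SVP in the gas phase.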